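What happens to this amine oxide when it rearranges, and how should I read the barrier of the step?

Start with the drawing and with what sits on the reacting atoms: `C[N+:1](C)([C@@H:3](C1CCC1)[CH:4]=[CH2:7])[O-:5]>>C[N:1](C)[O:5][CH2:7]/[CH:4]=[CH:3]\C1CCC1`. The step drawn here, read from left to right, is a [2,3]-Meisenheimer rearrangement of an allylic amine oxide.

In the reactant, N1 carries a formal positive charge and bears two methyl groups, C3 and O5, and O5 carries the formal negative charge. C3 is a stereocentre as drawn: it bears one hydrogen, a cyclobutyl group, whose ring has four carbons, and a vinyl group. The inner carbon of that vinyl group is C4, and its methylene end is C7. Read along the chain O5, N1, C3, C4, C7, and you have every reacting atom in sequence, with O5 at one end and C7 at the other.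

Now the changes. C3-N1 breaks and C7-O5 forms. In the same step, C7-C4 drops to a single bond and C4-C3 rises to a double bond. New in the product `C[N:1](C)[O:5][CH2:7]/[CH:4]=[CH:3]\C1CCC1` are the C7-O5 bond, which places O5 between N1 and C7, and the C4-C3 double bond, drawn with C7 and the cyclobutyl group on the same side. N1 and O5 bear no formal charge there, and C3 is an alkene carbon bearing the cyclobutyl group and one hydrogen.

Measured from the reactant at its lowest located minimum, the two barriers share one level, B3LYP-D3(BJ)/def2-SVP, which also gave geometries and harmonic frequencies; the gas counts as ideal, 1 atm, 298.15 K; in this class one molecule passes through the saddle point. To reach a free energy of activation the electronic barrier is corrected for zero-point energy, for thermal enthalpy and, through minus the temperature times its change, for entropy. This step's barrier goes from 14.1 kcal/mol in electronic energy to 12.7 kcal/mol in free energy: by -1.4 kcal/mol. The corrections of 91 counted steps of the class have a median of -1.2 kcal/mol; four fifths lie from -2.1 kcal/mol to -0.3 kcal/mol; the step told here lies inside that range. With only the electronic barrier of a further step in hand: take off 1.2 kcal/mol, keep 0.9 kcal/mol as margin; at least four of five counted steps lay inside. Here: 14.1 kcal/mol less 1.2 kcal/mol leaves 12.9 kcal/mol, against 12.7 kcal/mol computed: 0.2 kcal/mol apart, inside the margin. On the same geometries the more reliable ωB97M-V/def2-TZVP gives this step an electronic barrier of 25.4 kcal/mol.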